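Trust nothing here that the structures themselves do not show. In `C/[CH:2]=[CH:6]\N.C=[CH:5][O:1]C>>C=[CH:5][CH:2](C)[CH:6](N)[O:1]C` two bonds have to be made, C5-C2 and O1-C6, and one has to be broken, C5-O1. C6-C2 drops to a single bond. Look at the partners one at a time. In `C/[CH:2]=[CH:6]\N` the double bond joins C2, which carries a methyl group, to C6, which carries the amino group. In `C=[CH:5][O:1]C` C5 is the inner carbon of a vinyl group and is bonded to O1, and O1 carries a methyl group. Now read the product, `C=[CH:5][CH:2](C)[CH:6](N)[O:1]C`. C5 keeps its double bond to the methylene end and is bonded to C2, which still holds its methyl group. O1 with its methyl group is now bonded to C6, the carbon with the amino group. The methoxy group has therefore moved from C5 to C6. The calculation has the reacting atoms C5, C2, C6 and O1 in a ring of four atoms at the transition state. That leaves open where the transition state stands, how high it stands, and in what order the bonds move.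

Terms come before numbers. What follows is electronic energy at B3LYP-D3(BJ)/def2-SVP in the gas phase wherever nothing else is named, with each barrier counted from the complex of the two partners. By bond order is meant the Wiberg bond order in the IAO basis.

Where on the path does the transition state stand? The transition state comes at 49% of the stretch of the path in which the bonds change. How far have the bond changes come there? Judged by how far the bond changes have come at the transition state, 51% on average (under 40% early, over 60% late), the transition state is central; the per cent of the stretch says where it lies on the way, which is another measure.

Do the bonds change together, or one after the other? Along the path C5-C2 changes before O1-C6, and along the path C5-C2 changes before C5-O1. The path runs in one stage. Which of the two new bonds has come further at the transition state? C5-C2 is further along than O1-C6 at the transition state. And how does the breaking bond C5-O1 stand against C5-C2 there? At the transition state, C5-O1 is less advanced than C5-C2.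

Such claims need lengths behind them. What do C5-C2, O1-C6 and C5-O1 measure in the middle of the stretch? 50% into the stretch of the path in which the bonds change, the electronic energy at B3LYP-D3(BJ)/def2-SVP in the gas phase stands at 49.5 kcal/mol above the complex of the two partners; C5-C2 is 1.59 Å long (bond order 0.86), O1-C6 is 2.16 Å long (0.26), C5-O1 is 1.66 Å long (0.58). How high is the climb? The calculation gives a barrier of 49.5 kcal/mol in electronic energy above the complex of the two partners at B3LYP-D3(BJ)/def2-SVP in the gas phase. Beside it stands a barrier of 53.8 kcal/mol in electronic energy above the complex of the two partners at ωB97M-V/def2-TZVP//B3LYP-D3(BJ)/def2-SVP in the gas phase.

And near the close of the stretch, what remains of C5-O1, and how long is O1-C6? 97% into the stretch of the path in which the bonds change, the electronic energy at B3LYP-D3(BJ)/def2-SVP in the gas phase stands at 8.4 kcal/mol above the complex of the two partners; C5-C2 is 1.50 Å long (bond order 1.00), O1-C6 is 1.57 Å long (0.79), C5-O1 is 2.33 Å long (0.04). At 97% of that stretch the path is not yet at its end: the energy there lies 25.4 kcal/mol above the minimum at the product end of the path. For the whole step the calculation finds a -17.0 kcal/mol reaction energy in electronic energy between the minima at the two ends of the path at B3LYP-D3(BJ)/def2-SVP in the gas phase.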